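`CCC[N+:7]#[C-:9].Cl[c:4]1[n:3][n:10][c:6](Cl)[n:1][n:5]1`

Two bonds have to be made, C9-C4 and C9-C6, and the drawn step shows where they go: `CCC[N+:7]#[C-:9].Cl[c:4]1[n:3][n:10][c:6](Cl)[n:1][n:5]1>>CCC[N:7]=[C:9]1[C@@:4]2(Cl)[N:3]=[N:10][C@:6]1(Cl)[N:1]=[N:5]2`. No bond is drawn as broken, and no atom leaves either molecule. On the left, C9 is the terminal carbon of the isocyanide group and carries a formal negative charge, while N7 beside it carries a formal positive charge and the propyl chain. In the other molecule, C4 and C6 stand opposite each other in a six-membered ring of two carbons and four nitrogens, and each bears a chlorine. C9 ends up bonded to both of these carbons, so it forms a bridge across the ring. Two new five-membered rings appear, one through N3 and N10, the other through N5 and N1. In the drawn product, C4-N5, C4-N3, N1-C6 and C6-N10 drop to a single bond, N5-N1 and N10-N3 rise to a double bond, and C9-N7 is drawn as a double bond where the reactant has a triple one. As drawn, from left to right, this step is a [4+1] cycloaddition of an isocyanide to a 1,2,4,5-tetrazine.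

The saddle point and the minima on both sides were optimised at B3LYP-D3(BJ)/def2-SVP, and every other level here is a single point on those structures. How high does the saddle point stand above the two starting molecules, and how far does that number differ from level to level? What is the energy of the step as a whole? Energies are given in electronic energy at B3LYP-D3(BJ)/def2-SVP in the gas phase and a barrier is counted from the separated molecules, unless something else is named. The path from the starting molecules to the saddle point has an 8.4 kcal/mol barrier above the separated molecules, in electronic energy at B3LYP-D3(BJ)/def2-SVP in the gas phase. A single point with another basis set yields a 7.1 kcal/mol barrier above the separated molecules, in electronic energy at B3LYP-D3(BJ)/6-31G(d)//B3LYP-D3(BJ)/def2-SVP in the gas phase. A single point with another functional and another basis set yields a 6.6 kcal/mol barrier above the separated molecules, in electronic energy at PBE0-D3(BJ)/def2-TZVP//B3LYP-D3(BJ)/def2-SVP in the gas phase.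

Now the energy of the step as a whole, taken in the same order. The optimisation's own level comes to a reaction energy of -5.4 kcal/mol between the separate, relaxed molecules of the two sides, in electronic energy at B3LYP-D3(BJ)/def2-SVP in the gas phase. The single point with another basis set has a reaction energy of -8.6 kcal/mol between the separate, relaxed molecules of the two sides, in electronic energy at B3LYP-D3(BJ)/6-31G(d)//B3LYP-D3(BJ)/def2-SVP in the gas phase. The single point with another functional and another basis set has a reaction energy of -11.4 kcal/mol between the separate, relaxed molecules of the two sides, in electronic energy at PBE0-D3(BJ)/def2-TZVP//B3LYP-D3(BJ)/def2-SVP in the gas phase.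

How far does each single-point barrier lie from the barrier of the optimisation? With B3LYP-D3(BJ)/def2-SVP as the reference, B3LYP-D3(BJ)/6-31G(d)//B3LYP-D3(BJ)/def2-SVP gives a barrier, counted from the separated molecules, that is 1.3 kcal/mol lower, in electronic energy in the gas phase. With B3LYP-D3(BJ)/def2-SVP as the reference, PBE0-D3(BJ)/def2-TZVP//B3LYP-D3(BJ)/def2-SVP gives a barrier, counted from the separated molecules, that is 1.8 kcal/mol lower, in electronic energy in the gas phase.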